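How high is the barrier for this step? Begin with the drawing, and read what sits on the metal.

`[Pd:3]([C@@H:4](C(OC)=O)[CH2:1]c1ccccc1C(=O)c1c(N)n(nc1CCC)C)(<-[C:6]1N(c2c(C)cc(cc2C)C)CCN1c1c(cc(C)cc1C)C)[Br:2]>>[PdH:3]<-1([Br:2])(<-[C:6]2N(CCN2c2c(C)cc(C)cc2C)c2c(cc(cc2C)C)C)<-[CH:1](c2ccccc2C(c2c(CCC)nn(C)c2N)=O)=[CH:4]1C(OC)=O`

As drawn, the step is a beta-hydride elimination at palladium. An arrow in the drawing marks a ligand atom that lends electrons to the metal, and neighbouring carbons with arrows are held side-on as one unit. The origin of the structures and energies is OrbMol v2 (a neural network potential). At the start Pd3 holds a dimesityl imidazolidinylidene carbene and bromide. What else does the metal hold? The drawing leaves it out, but at the start H1 and C1 are already held by Pd3, an agostic contact. In the drawing Pd3-H1 forms while C1-H1 breaks; C1 joins Pd3 as part of the bound alkene. Now read the groups outward from those atoms. C4 carries a methyl ester. C1 carries a benzene ring, and on the neighbouring ring carbon a ketone links that ring to a pyrazole, which bears an amino group, a propyl group and a methyl group on nitrogen.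

The forecaster had a note on the starting form, the drawing and the kind of step, and no number. It reasoned that with H1 and C1 already touching Pd3, the carbon-hydrogen bond was stretched beforehand and no ligand had to leave, which made the step a short slide of H1 onto the metal over a small barrier. It then saw the carbene C6 and the alkyl carbon C4, both strong donors, opposing each other across the metal, which destabilised the start, while H1 was heading for the place opposite bromide, a weak donor that suited a hydride. It counted the benzylic C1 as a further help, because the aryl group stabilised the positive charge building as hydride left, and the ring then conjugated with the new alkene. The ester on C4 it took as a mild brake, since it strengthened the bond from C4 to palladium and slightly resisted alkene formation. It gave the mesityl groups only a modest role and the remote ketone and aminopyrazole almost none. It therefore pictured a saddle point resembling a nearly finished metal hydride, with C1-H1 clearly stretched and the hydrogen still bridging.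

What did the calculation find? Follow the hydrogen first. At the start C1-H1 is 1.20 Å, at the transition state 1.67 Å. The forecast of 1.43 Å for C1-H1 at the saddle turned out 0.24 Å too short. Pd3-H1 runs from 1.56 Å at the transition state to 1.53 Å at the end. The forecast of 1.60 Å for Pd3-H1 at the saddle came out 0.04 Å too long. The angle C1-H1-Pd3 is 87° at the transition state and 71° at the end. What happens to the other atoms around the metal? Pd3-C1 is 2.28 Å at the start and 2.22 Å at the transition state. At the start Pd3-C4 is 2.05 Å, at the saddle point 2.15 Å, at the end 2.26 Å. C4-C1 moves from 1.49 Å at the start to 1.41 Å in the transition structure and to 1.37 Å at the end. Pd3-C6 is 2.08 Å at the start, 2.04 Å at the saddle and 2.00 Å at the end. Pd3-Br2 is 2.45 Å at the start, 2.49 Å in the transition structure and 2.53 Å at the end. Where does everything finish? At the end the two groups on the bound alkene stand on opposite sides of the double bond. At the start C4 stands across Pd3 from C6, at the end the former H1 from Br2; rearranged forms were not computed.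

Now for the energies. OrbMol v2 approximates ωB97M-V/def2-TZVPD; a small network taught at this level on similar steps corrected its electronic energies. Zero-point energy is left out of the electronic energies, while a hydrogen moves in this step. Energies are gas-phase electronic energy, counted from the first minimum. This step has a 2.8 kcal/mol barrier. A single starting conformer stands behind the barrier. On the barrier the forecaster named 4.5 kcal/mol, which is 1.7 kcal/mol too high. And the balance of the whole step? The end lies at 0.3 kcal/mol against the start, which counts as level. In one direction, forward or back, the barrier is near the error of the method.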